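Which groups sit on or next to the reacting atoms of `COC[C:9]([C:3](C)=[O:6])=[C:5](C)[CH3:8]>>COC/[C:9](=[C:3](\C)[OH:6])[C:5](C)=[CH2:8]`? You can read them straight off the drawing. C9 carries a methoxymethyl group and an acetyl group, with C3 as the carbonyl carbon of that acetyl group and O6 as its oxygen. C9 is double-bonded to C5, and C5 bears two methyl groups. One of these methyl carbons is C8, and H8 is one of its three hydrogens.

As drawn, from left to right, this step is a [1,5] sigmatropic shift of hydrogen from a methyl group, cis to the carbonyl group, to the oxygen of an enone or enal, giving a dienol.

Which bonds change, and between which atoms? The H8-C8 bond breaks and the H8-O6 bond forms. Along with that exchange, C3-O6 drops to a single bond and C5-C9 drops to a single bond. What is new in the product, `[CH2:8]=[C:5](C)/[C:9](COC)=[C:3](/C)[OH:6]`? C9-C3 is now a double bond and C8-C5 is now a double bond. O6 bears the former H8 as a hydroxyl group on C3, and C3 still holds its methyl group. C8 has become a methylene end on C5, with two hydrogens.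

Barriers from the reactant at its lowest located minimum, in electronic energy, in the gas phase, on geometries optimised at B3LYP-D3(BJ)/def2-SVP.

29.5 kcal/mol at M06-2X/def2-TZVP, 29.7 kcal/mol at ωB97M-V/def2-TZVP: this step's barrier moves by +0.2 kcal/mol between the two.

The median move among 225 steps of its class computed alike is +0.5 kcal/mol; eight of ten of those steps lie between +0.2 kcal/mol and +0.8 kcal/mol: this step lies at the lower edge of that span.

What carries over to a next step computed alike is the barrier at M06-2X/def2-TZVP plus the class's median, with an allowance of 0.3 kcal/mol, as an estimate of the barrier at ωB97M-V/def2-TZVP: in the class itself that held for eight of ten or more of the steps.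

By themselves this step's two barriers differ by 0.2 kcal/mol; the median puts the sum at 30.0 kcal/mol, a distance of 0.3 kcal/mol: within the allowance; here the barrier at M06-2X/def2-TZVP taken as it is lies nearer than the sum.

The 225 steps counted include this step.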